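What does it cost the radical carbon of this molecule to bond to the allyl group on its own amide nitrogen? The reaction as drawn is `c1(c(c(C(N(C[CH:1]=[CH2:9])c2c(N3CCN(CC3)C)ccc([c:7]2)C(Oc2ccccc2)=O)=O)cc(c1F)N)Cl)C>>c1(F)c(cc(c(c1C)Cl)C(=O)N1c2c(N3CCN(C)CC3)ccc(C(Oc3ccccc3)=O)[c:7]2[C@@H:1]([CH2:9])C1)N`.

As drawn, the step is an attack of an aryl radical on an allyl group that makes a five-membered ring.

What has to be known about the structures? In the reactant, C7 is the benzene ring carbon with the open valence. On one side it has the ring carbon bearing the ester group, and on the other the ring carbon bearing the amide nitrogen. That nitrogen also bears the allyl group, in which C1 carries one hydrogen and is doubly bonded to C9, the terminal methylene carbon. A methylpiperazine ring stands on the benzene ring too, beside the carbon bearing the amide nitrogen.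

Which bonds have to change? C1-C7 forms, and C9-C1 drops to a single bond. The open valence in the product stands on C9. The new ring of the product has five members: two benzene ring carbons, the amide nitrogen, its methylene carbon and the carbon bearing the radical methylene group.

Two questions concern the transition state. How close are the two reacting carbons there, and what has become of the allyl double bond? For the forming bond, the calculation yields C1-C7 at 2.31 Å at the transition state and C1-C7 measuring 1.53 Å at the path's product end. The bond between the two allyl carbons appears with C9-C1 measuring 1.32 Å at the reactant end of the path, C9-C1 measuring 1.34 Å at the transition state and C9-C1 measuring 1.49 Å at the end of the path.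

Now the energies: barriers start from the path's first minimum, in gas-phase electronic energy. Structures and energies were produced by a neural network potential named OrbMol v2.

How high is the climb? The ring closure has a barrier that comes to 2.0 kcal/mol. And where does the step finish? The calculation gives a reaction energy of -32.9 kcal/mol between the path's two minima. One initial conformer underlies the barrier. The potential approximates ωB97M-V/def2-TZVPD.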